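`O=Cc1ccc([C:9]2=[CH:1][C:2](=[O:7])[C:10](=[O:3])[O:6]2)cc1`

You start with the bonds O6-C10 and C10-C2 in `O=Cc1ccc([C:9]2=[CH:1][C:2](=[O:7])[C:10](=[O:3])[O:6]2)cc1>>O=Cc1ccc([C:9]([CH:1]=[C:2]=[O:7])=[O:6])cc1.[C-:10]#[O+:3]`, and you ask of each whether it has to be made or broken. The step drawn here, read from left to right, is a loss of carbon monoxide from a furan-2,3-dione to an alpha-oxoketene. What does the drawing demand? Both of these bonds break, and no new bond forms between atoms that stood apart.

Now look at the molecules one by one. The reactant `O=Cc1ccc([C:9]2=[CH:1][C:2](=[O:7])[C:10](=[O:3])[O:6]2)cc1` holds a five-membered ring of four carbons and one oxygen. Walk round that ring, starting at the oxygen. O6 is joined to C9 and to C10. C9 has a double bond to C1, and outside the ring it bears a benzene ring with a formyl group in the para position. C1 bears a single hydrogen, and it is the only ring carbon that has one. C2 stands next to C1 and bears O7 as a carbonyl oxygen. C10 stands between C2 and O6 and bears O3, a second carbonyl oxygen. Two carbonyl carbons, C2 and C10, thus stand side by side, and C10 has no partners beyond C2, O3 and O6.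

What comes out on the right? One product is `[C-:10]#[O+:3]`, which holds C10 and O3 and nothing else. C10-O3 rises to a triple bond. The other product is `[O:7]=[C:2]=[CH:1][C:9](=[O:6])c1ccc(C=O)cc1`, in which the five-membered ring is gone and the formyl group on the benzene ring stands untouched. There O6-C9 rises to a double bond, a ketone carbonyl with the benzene ring on C9. C1-C9 drops to a single bond. C2-C1 rises to a double bond. C2 now stands in the ketene unit, with double bonds to C1 and O7, and C1 keeps its hydrogen. C2-O7 is drawn as a double bond on both sides. Where along the path between these two ends does the saddle point lie?

A bond's progress is the share made of its change in Wiberg bond order from end to end of the path; the energies, electronic, in the gas phase, at B3LYP-D3(BJ)/def2-SVP, count from the minimum at the reactant end of the path. 28.1 kcal/mol up to the saddle point, +18.7 kcal/mol from end to end of the path. The saddle point in numbers: O6-C10 2.08 Å (bond order 0.24) and C10-C2 2.07 Å (bond order 0.36). On the mean the two breaking bonds have come 67% of their way at the saddle point; the 158 steps of its class computed alike show a median of 69%, eight of ten between 65% and 74%: this step lies inside that span. These steps split at their median reaction energy, +18.8 kcal/mol: the less uphill half has its saddle points at a median of 67%, the other half at 72%: in this class the bonds have come less far at the saddle points of the less uphill steps; this step is of the less uphill half. Three classes computed alike, in the order of their median reaction energies, each with that median and with the median of how far the bonds have come at its saddle points: an allylboration of an aldehyde, 67 steps: -36.4 kcal/mol, 38%; a [3,3]-sigmatropic rearrangement of an allylic imidate to an amide (the Overman type), 90 steps: -19.1 kcal/mol, 45%; this step's class, 158 steps: +18.8 kcal/mol, 69%. In 78 of every 100 steps of this step's class the bond that stands in O6-C10's place is further along at the saddle point than the one in C10-C2's, in 0 the other way round; in 22 the two are level or no call can be made; in this step O6-C10 is the further along. On a next step of this step's class allow for 5 points to either side of the class's median: eight of ten or more of its steps lie within that; less far the less uphill that next step is.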